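The forecaster saw only the structures, the bonds that change and what was being asked, and none of the calculation's numbers. The step as drawn is `[N:1](/c1ccc(cc1)F)=[CH:5]\c1c[nH]nc1-c1ccc(cc1)F.O=[C:3]([C@H]1[N:8]([C:9]2=[CH:11]CCCC2)CCC1)[OH:2]>>c1(c([C@H:5]([C@H:11]2/[C:9](=[N+:8]3\CCC[C@H]3[C:3]([O-:2])=O)CCCC2)[NH:1]c2ccc(cc2)F)c[nH]n1)-c1ccc(F)cc1`. What happens here is an addition of a proline enamine to an imine.

Start with the substrate. Its imine carbon C5 carries a double bond to N1 and stands on a pyrazole ring, and N1 carries a fluorophenyl ring. In the cyclohexanone proline enamine, the ring nitrogen N8 is bonded to C9, and C9-C11 is the double bond of the six-membered ring. The acid group of the proline holds H2 on O2. Between the two sides of the equation, C5-C11 forms, N1-H2 forms and H2-O2 breaks. N1-C5 falls to a single bond, C9-C11 falls to a single bond, and N8-C9 rises to a double bond. The product is drawn with a positive charge on N8 and a negative charge on O2.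

The forecaster pictured a single concerted transition state. It reasoned that separating the charges would be the main cost. It expected the proton to move substantially as the carbon-carbon bond forms, because activation of the imine would depend on it. The forecaster thought that the aryl group on N1 would make that nitrogen less basic. It also thought that the pyrazole would make C5 slightly less electrophilic. The forecaster concluded that both effects would call for a fairly advanced carbon-carbon approach. The proton should be roughly shared between the two heteroatoms, slightly past the midpoint toward N1. The forecaster reasoned that the barrier would include the charge separation and the loss of some favourable contact, and it expected strong help from the concerted proton transfer.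

The neural network potential OrbMol v2 produced coordinates and energies. Barriers count from the complex of the two partners, in gas-phase electronic energy.

For the height of this step, the computation gives a 14.4 kcal/mol barrier. The blind forecast of 13.0 kcal/mol for the barrier turned out 1.4 kcal/mol too low. The step comes with a 1.2 kcal/mol reaction energy from start to end of the path. The start is one located arrangement of the partners, in one conformer, which need not be the lowest.

Now to the atoms themselves, beginning with the new carbon-carbon bond. GFN2-xTB gave the bond orders, of Wiberg's kind. The optimised saddle point has C5-C11 of length 2.23 Å in the transition structure. The guess of 2.10 Å for C5-C11 proved 0.13 Å too short. The product has C5-C11 measuring 1.59 Å at the path's product end. Back at the transition state, the same contact carries a bond order of 0.32 for C5-C11 in the transition structure. The enamine part of that structure shows a bond order of 1.39 for C9-C11 and a bond order of 1.34 for N8-C9. The imine and the acid group show a bond order of 1.33 for N1-C5 and a bond order of 1.43 for O2-C3.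

The remaining question is the proton. On H2, the saddle point has a bond order of 0.80 for N1-H2 and a bond order of 0.09 for H2-O2. On the nitrogen side, the same structure has N1-H2 of length 1.05 Å in the transition structure, and the product has N1-H2 of length 1.02 Å at the product end of the path. On the oxygen side, the reactant has H2-O2 of length 0.99 Å at the reactant end of the path, and the saddle point has H2-O2 measuring 1.64 Å at the saddle point. The forecast of 1.25 Å for H2-O2 ended up 0.39 Å too short. The potential approximates ωB97M-V with def2-TZVPD. A shift fitted to DFT on steps of this kind lowered the energy of the saddle point by three tenths of a kcal/mol. The electronic energies contain no zero-point energy, while a hydrogen moves in this step.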